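At the reactant end of the path, before any bond has started to change, the molecule is `CC[C:6](=[O:1])[CH2:8][B:4](C)C`. What is this molecule? It is a ketone. Its carbonyl carbon, C6, is double-bonded to O1 and carries an ethyl group on one side and the methylene carbon C8 on the other. C8 is bonded to the boron atom B4, and B4 carries two methyl groups. The boron therefore has three carbon neighbours, and the oxygen is not one of them.

What stands at the other end of the path? The product is `CC[C:6]([O:1][B:4](C)C)=[CH2:8]`. The atoms are the same, but they are connected differently. B4 is bonded to O1, O1 is bonded to C6, and C6 is double-bonded to C8, which is now a terminal methylene group. The boron has two carbon neighbours and one oxygen neighbour.

As drawn, from left to right, this step is a 1,3-shift of boron from carbon to oxygen in an alpha-boryl ketone.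

Which bonds change between these two structures? Reading the two drawings side by side gives four. B4-O1 forms, joining two atoms that share no bond in the reactant. B4-C8 breaks. C8-C6 rises to a double bond. C6-O1 drops to a single bond. One bond forms, one bond breaks, and the other two change their order.

Where does the boron travel? In the reactant, the chain of reacting atoms runs from B4 through C8 and C6 to O1. O1 stands two bonds away from C8 along this chain, and that is the distance the boron moves.

What does each reacting atom bear? C6 carries the ethyl group at both ends of the path. C8 carries two hydrogens at both ends. B4 carries its two methyl groups at both ends. O1 has no substituent in the reactant, and in the product its only neighbours are C6 and B4. Neither drawing contains a ring or a formal charge, and the only atoms present besides carbon and hydrogen are the one oxygen and the one boron.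

A bond's progress is the share made of its change in Wiberg bond order from end to end of the path; the energies, electronic, in the gas phase, at B3LYP-D3(BJ)/def2-SVP, count from the minimum at the reactant end of the path. The step has a barrier of 8.5 kcal/mol and a reaction energy of -19.4 kcal/mol. The saddle point has B4-O1 at 1.57 Å (bond order 0.71) and B4-C8 at 1.88 Å (bond order 0.56).

The 59 steps of its class, computed alike, have a median of 52% for how far the two forming and breaking bonds have come at the saddle point, and eight of ten lie between 49% and 54%; here it is 50% on the mean: this step lies at the lower edge of that span, within a point of its end. Cut in two at their median reaction energy, -13.4 kcal/mol, these steps stand so: the more downhill half has its saddle points at a median of 51%, the other half at 52%: within a point of each other: in this class the two halves do not part; this step is of the more downhill half. Three classes computed alike, in the order of their median reaction energies, each with that median and with the median of how far the bonds have come at its saddle points: 177 steps of the kind an epoxidation of an alkene by a peracid (the Prilezhaev reaction): -53.6 kcal/mol, 27%; this step's own class, 59 steps: -13.4 kcal/mol, 52%; 701 steps of the kind an electrocyclic ring opening of a cyclobutenone to a vinylketene: -1.1 kcal/mol, 59%. In 51 of every 100 steps of this step's class the bond that stands in B4-O1's place is further along at the saddle point than the one in B4-C8's, in 0 the other way round; in 49 the two are level or no call can be made; in this step B4-O1 is the further along. Eight of ten or more of the steps of this step's class keep within 3 points of its median; allow for as much on a next step of the class.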